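`[CH:9]#[N+:6][CH2-:8].C/[CH:3]=[CH:1]/C=O`

One group separates the two reactions: C9 carries hydrogen in `[CH:9]#[N+:6][CH2-:8]` and methyl in `C[C:9]#[N+:6][CH2-:8]`. Everything else is shared, including the partner `C/[CH:3]=[CH:1]/C=O`, whose C3 bears a methyl group of its own and whose C1 bears the aldehyde group. In each reaction C9-C3 forms and C8-C1 forms, while C3-C1 drops to a single bond and C9-N6 drops to a double bond. Each product holds a five-membered ring with one nitrogen atom in it. The varied group stands directly on C9, an atom that gains a bond. N6 lies between C9 and C8, and C8, the other atom of this reactant that gains a bond, carries two hydrogen atoms in both members.

Three questions are open. How high is the barrier with each group on C9? Which distances at the transition state differ between the members: the one at the varied atom, the one at C8, or both? And where does each step end?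

What follows is electronic energy at ωB97M-V/def2-TZVP on geometries from B3LYP-D3(BJ)/def2-SVP in the gas phase wherever nothing else is named, with each barrier counted from the separated molecules. In the calculation, from the hydrogen member to the methyl member the barrier in electronic energy above the separated molecules at ωB97M-V/def2-TZVP//B3LYP-D3(BJ)/def2-SVP in the gas phase goes down by 1.7 kcal/mol, from 3.4 kcal/mol to 1.7 kcal/mol.

The transition states come next. By bond order is meant the Wiberg bond order in the IAO basis, at B3LYP-D3(BJ)/def2-SVP. For their position on the path, the transition state is early in both members. The new bond at the varied atom is the one to look at now. How long is C9-C3 once each member stands at its saddle point? C9-C3 at the transition state of the methyl member, 2.33 Å, is longer than that bond at the transition state of the hydrogen member, 2.29 Å. Attention then moves along the reactant, past N6, to the end that carries no varied group. What of C8-C1, the bond that joins C8 to the aldehyde-bearing carbon? C8-C1 at the transition state of the hydrogen member, 2.65 Å, is shorter than that bond at the transition state of the methyl member, 2.71 Å. Inside each member the two new bonds can also be set against each other: C8-C1 at the transition state of the hydrogen member, 2.65 Å, is longer than C9-C3, 2.29 Å, and C8-C1 at the transition state of the methyl member, 2.71 Å, is longer than C9-C3, 2.33 Å. How evenly do the two bonds change across the pair? The two members are about the same in the share of its change in bond order that C9-C3 has made and the share of its change in bond order that C8-C1 has made, all at the transition state.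

The step closes at `C[C@@H]1C=NC[C@H]1C=O` and `CC1=NC[C@@H](C=O)[C@@H]1C`, and the computed energies of these two ends give a contrast of their own: the reaction energy in electronic energy between the separate, relaxed molecules of the two sides at ωB97M-V/def2-TZVP//B3LYP-D3(BJ)/def2-SVP in the gas phase for the hydrogen member, -71.5 kcal/mol, is higher than that for the methyl member, -73.9 kcal/mol. For comparison, the barrier in electronic energy above the separated molecules at B3LYP-D3(BJ)/def2-SVP in the gas phase for the methyl member, -1.5 kcal/mol, is lower than that for the hydrogen member, 0.6 kcal/mol.

Does the C8-C1 distance at the transition state go along with the barrier here?

In this pair the lower barrier in electronic energy above the separated molecules at ωB97M-V/def2-TZVP//B3LYP-D3(BJ)/def2-SVP in the gas phase goes with the longer C8-C1 distance at the transition state.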